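Notes to self on one four-centre step. The forecaster saw the two reactants `C=[N:5][CH:7]=C` and `N=[C:1]=[NH:4]`, the product `[H]/N=[C:1](/[NH:4][CH:7]=C)[N:5]=C`, the bonds that change, the method and the medium. It saw no number from the calculation.

What the drawings give. N5-C1 forms. C7-N4 forms. C7-N5 breaks. In the reactant C7 is a vinyl carbon bonded to N5, and in the product the same carbon is bonded to N4. C1 is the middle carbon of the cumulated reactant and has a nitrogen on each side. The four reacting atoms N5, C1, N4 and C7 make a four-membered ring at the transition state.

Now the reasoning of the forecast, kept short. The forecaster reasoned that the lone pair on N5 would make it a decent nucleophile and that C1 would be strongly electrophilic. It expected the contact between these two atoms to build up readily, and it expected positive charge on N5 and negative charge on N4. The forecaster argued that a positive N5 should leave C7 more easily, and that an N4 carrying extra charge should be the nucleophile closing onto C7. The forecaster judged that C7 would be the weak point. It reasoned that substitution at a vinyl carbon inside a four-membered cyclic arrangement should be geometrically awkward and costly, and it thought the vinyl group itself would give only some help by spreading partial charge. On the geometry, the forecaster expected the breaking bond at C7 to be moderately stretched, and it expected the forming bond at C7 to be the longer of the two. The forecaster held that making and breaking at C7 would be roughly balanced, so it expected a saddle point near the middle between the two sides.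

Then the calculation, geometry before energy. For the ring the calculation gives 1.49 Å for N5-C1 and 1.78 Å for C7-N4 and 1.62 Å for C7-N5 at the transition state. Within the pair at C7, C7-N5 at the transition state, 1.62 Å, is shorter than C7-N4, 1.78 Å.

A definition is needed here: by bond order is meant the Wiberg bond order in the IAO basis, by charge the IAO charge, at B3LYP-D3(BJ)/def2-SVP on the data set's geometries. With that, the calculation gives a bond order of 0.87 for N5-C1 at the transition state, a bond order of 0.56 for C7-N4 and a bond order of 0.71 for C7-N5. The fourth ring bond comes out with a bond order of 1.29 for N4-C1. On how far each bond has come: N5-C1 stands at 82% of its change in bond order, and C7-N4 stands at 50% of its change in bond order. For the breaking bond, C7-N5 stands at 37% of its change in bond order. Comparing the two forming bonds, at the transition state, N5-C1 is further along than C7-N4. As an overall figure, on average the three forming and breaking bonds stand at 56% of their change in bond order at the transition state, and the calculation gives a synchronicity of 0.77 at the transition state. The charges in the ring are -0.04 e on N5 at the transition state and -0.43 e on N4, with 0.32 e on C1.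

For the energies, the convention: the level is B3LYP-D3/TZVP in the gas phase and the energies are given in electronic energy, unless something else is named; a barrier is counted from the separate reactants, each as the data set optimised it on its own. The energies are the RGD1 data set's own, at B3LYP-D3/TZVP; the set assigned the saddle point to this reaction with a trained classifier and reports no path followed from it at a DFT level; bond orders and charges are ours, at B3LYP-D3(BJ)/def2-SVP on the data set's geometries. The calculation gives a 52.3 kcal/mol barrier in electronic energy at B3LYP-D3/TZVP in the gas phase (above the separate reactants, each as the data set optimised it on its own). Between the two sides it gives a reaction energy of -18.3 kcal/mol in electronic energy at B3LYP-D3/TZVP in the gas phase (between the molecules of the two sides, each as the data set optimised it on its own). For the way back it gives a reverse barrier of 70.6 kcal/mol in electronic energy at B3LYP-D3/TZVP in the gas phase (above the product as the data set optimised it on its own).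

Verdicts, item by item. On the forming bond at C7: the blind forecast of 2.00 Å for C7-N4 at the transition state came out 0.22 Å too long. On the breaking bond at C7: the forecast of 1.85 Å for C7-N5 came out 0.23 Å too long. On where the saddle point sits: the blind forecast that the transition state would be central holds: this is a central transition state. On the height: the blind forecast of 38.0 kcal/mol for the barrier in electronic energy at B3LYP-D3/TZVP in the gas phase (above the separate reactants, each as the data set optimised it on its own) came out 14.3 kcal/mol too low.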